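At the reactant end of the path stand two small imines, every bond still as drawn: `[H]/N=[CH:6]\[CH3:4].[H]/[N:5]=[CH:3]/C(C)C>>N=[C:6]=[CH2:4].CC(C)[CH2:3][NH2:5]`. In `[H]/N=[CH:6]\[CH3:4]`, C6 carries the hydrogen H6 and the methyl group C4, which holds H4 among its three hydrogens. In `[H]/[N:5]=[CH:3]/C(C)C`, the carbon-nitrogen double bond runs between C3 and N5, and C3 bears the isopropyl group.

Compare the two sides of the arrow and the job is clear. One imine gives up two hydrogens and ends as `[CH2:4]=[C:6]=N`; the other takes them up and ends as the amine `CC(C)[CH2:3][NH2:5]`. H6 moves from carbon to carbon, C6 to C3. H4 moves from carbon to nitrogen, C4 to N5. Two bonds form, C3-H6 and N5-H4, and two break, C6-H6 and C4-H4. C3-N5 drops to a single bond and C4-C6 rises to a double bond, while the carbon-nitrogen double bond at C6 stays as drawn. At the transition state the reacting atoms form a ring of six atoms: C3, H6, C6, C4, H4 and N5.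

A chemist looking at this wants three things. How high is the pass? Where along the path does it lie? And do the two new bonds grow in step, or does one of them come in ahead of the other?

For the energies, the level is B3LYP-D3(BJ)/def2-SVP in the gas phase and the energies are given in electronic energy, unless something else is named; a barrier is counted from the complex of the two partners. For the bonds, the bond orders are of Wiberg's kind, in the IAO basis.

Keep your eye on the four bonds to hydrogen, the two that form and the two that break: at 3% of the stretch of the path in which the bonds change the electronic energy at B3LYP-D3(BJ)/def2-SVP in the gas phase is 21.6 kcal/mol above the complex of the two partners, with C3-H6 at 1.76 Å (bond order 0.07), N5-H4 at 1.86 Å (0.06), C6-H6 at 1.10 Å (0.86), C4-H4 at 1.11 Å (0.89).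

Next comes the top of the pass. The transition state lies at 54% of the stretch of the path in which the bonds change, and judged by how far the bond changes have come, the transition state is central. As for the outline of the route, the path has a single stage.

How much does the crossing cost? The climb to that point comes out as a 55.9 kcal/mol barrier in electronic energy above the complex of the two partners at B3LYP-D3(BJ)/def2-SVP in the gas phase. Recomputed with a second method, the same pass stands at a 63.5 kcal/mol barrier in electronic energy above the complex of the two partners at ωB97M-V/def2-TZVP//B3LYP-D3(BJ)/def2-SVP in the gas phase.

Now the two new bonds, the carbon-hydrogen one on C3 and the nitrogen-hydrogen one on N5. Along the path N5-H4 and C3-H6 change together. On the stretch itself, C3-H6 reaches half of its change at 55% of the stretch of the path in which the bonds change, and N5-H4 reaches half of its change at 50% of that stretch.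

Past the top, the same four bonds are worth one more look, this time with each hydrogen to check against its new atom: at 97% of the stretch of the path in which the bonds change the electronic energy at B3LYP-D3(BJ)/def2-SVP in the gas phase is 32.9 kcal/mol above the complex of the two partners, with C3-H6 at 1.10 Å (bond order 0.88), N5-H4 at 1.04 Å (0.87), C6-H6 at 1.86 Å (0.06), C4-H4 at 1.90 Å (0.06).

The point at 97% of that stretch is not the path's end: its energy stands 18.8 kcal/mol above the minimum at the product end of the path. The step as a whole carries a 14.1 kcal/mol reaction energy in electronic energy between the minima at the two ends of the path at B3LYP-D3(BJ)/def2-SVP in the gas phase.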